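Question: for the step `Oc1cc2c(cc1O)[C@@H](C1CCCCC1)C[N@@+:3]([CH2:1][CH:7]=[CH2:2])([O-:4])CC2>>[N:3]1([O:4][CH2:2][CH:7]=[CH2:1])C[C@@H](c2cc(O)c(O)cc2CC1)C1CCCCC1`, which bonds change, what does the transition state look like, and what is the barrier?

To which carbon of the allyl chain is O4 bonded in the product, and how high is the barrier to getting it there?

The labels settle the carbon. In the reactant, O4 sits on N3, with a formal negative charge on O4 and a formal positive charge on N3. N3 also bears the allyl chain through C1. C7 is the middle carbon of that chain, and C2 is its terminal carbon, joined to C7 by a double bond. In the product, O4 is bonded to both N3 and C2, and neither N3 nor O4 carries a formal charge. So C2-O4 forms and C1-N3 breaks, while C7-C1 turns into a double bond and C2-C7 falls to a single bond. In kind, the step is a [2,3]-sigmatropic shift of an N-allyl amine oxide.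

N3 also carries two ring methylene groups, and one of them is joined to a methine carbon bearing a cyclohexyl group. The rest of the molecule is a seven-membered ring fused to a benzene ring with two hydroxyl groups.

How long are C2-O4 and C1-N3 in the transition structure? For comparison, the computation finds C1-N3 of length 1.51 Å at the start of the path and C2-O4 at 1.43 Å at the path's end. Between those two pictures lie lengths of 2.00 Å for C2-O4 and 1.97 Å for C1-N3 at the transition state.

Lengths leave the allyl chain untold, and a second measure covers all four bonds. In what follows, GFN2-xTB yielded the bond orders, of Wiberg's kind. How far has each bond changed at the saddle point? For the two bonds that form and break, the computation gives a bond order of 0.38 for C2-O4 in the transition state and a bond order of 0.41 for C1-N3. Within the allyl chain, the same structure has a bond order of 1.42 for C7-C1 and a bond order of 1.49 for C2-C7.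

How high does the saddle point stand? For the energies, barriers start from the reactant-side minimum, as gas-phase electronic energy, unless noted. Behind structures and energies stands OrbMol v2, which is a neural network potential. The computed step has a barrier of 22.1 kcal/mol. The barrier rests on a single starting conformer.

Where does the step come out, with O4 bonded to C2? The calculation gives a reaction energy of -14.0 kcal/mol, from start to end of the path. The potential imitates ωB97M-V/def2-TZVPD. To agree with DFT on steps of this kind, the energy of the saddle point was lowered by three tenths of a kcal/mol.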